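`Cl[C:6]#[N+:7][N-:3]c1ccccc1.COC(=O)OC[C:2]#[CH:8]>>COC(=O)OC[c:2]1[n:3](-c2ccccc2)[n:7][c:6](Cl)[cH:8]1`

`Cl[C:6]#[N+:7][N-:3]c1ccccc1.c1coc(C[C:2]#[CH:8])n1>>Cl[c:6]1[n:7][n:3](-c2ccccc2)[c:2](Cc2ncco2)[cH:8]1`

One class holds both reactions shown: taken from left to right as drawn, either one is a 1,3-dipolar cycloaddition of a nitrile imine to an alkyne.

Same in both reactions: the left-hand side holds the nitrile imine, with chlorine on C6, a triple bond C6-N7, and N7 joined to N3, which carries the phenyl ring. N7 bears a formal plus charge and N3 a formal minus charge. Beside it stands a terminal alkyne, with C8 at the end carrying its hydrogen and C2 carrying a methylene carbon. The right-hand side is one molecule built on a five-membered ring, running C2, N3, N7, C6, C8 and back to C2.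

Two bonds are new on the right-hand side: C6-C8 forms and N3-C2 forms. No pair of atoms bonded on the left-hand side comes apart. C6-N7 and C8-C2 are triple bonds on the left-hand side and ring bonds on the right-hand side, and the formal charges on N7 and N3 are gone.

The one group that differs: in the methoxycarbonyloxy member the methylene carbon carries the methoxycarbonyloxy group, joined through an oxygen; in the oxazol-2-yl member it carries the oxazol-2-yl group, joined through the ring carbon between the ring oxygen and the ring nitrogen. On the left-hand side, the group sits one carbon away from the alkyne carbon C2. On the right-hand side, the methylene carbon links it to C2 of the new ring, again one carbon away from an atom whose bonds change.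

The four numbers rest on the structures optimised at B3LYP-D3(BJ)/def2-SVP; a difference of 1.0 kcal/mol or less is too close to call; above that, the lower reaction energy is the more negative or less positive one; right-hand side less left-hand side, taken between the separate, relaxed molecules of the two sides: that is either member's reaction energy; only the level changes; the reaction energies stay electronic and in the gas phase.

The methoxycarbonyloxy member's reaction energy at B3LYP-D3(BJ)/def2-SVP amounts to -117.0 kcal/mol, the oxazol-2-yl member's to -115.5 kcal/mol: a difference of 1.5 kcal/mol, and the methoxycarbonyloxy member lies lower.

The methoxycarbonyloxy member has a reaction energy of -119.7 kcal/mol at ωB97M-V/def2-TZVP, the oxazol-2-yl member one of -118.3 kcal/mol; the methoxycarbonyloxy member's reaction energy is the lower of the two, by 1.4 kcal/mol.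

Subtracting the methoxycarbonyloxy member's reaction energy from the oxazol-2-yl member's gives the energy of a formal exchange: the oxazol-2-yl member's reaction forwards, the methoxycarbonyloxy member's backwards.

Putting ωB97M-V/def2-TZVP in place of B3LYP-D3(BJ)/def2-SVP shifts the methoxycarbonyloxy member's reaction energy by -2.7 kcal/mol and the oxazol-2-yl member's by -2.8 kcal/mol; the difference was +1.5 kcal/mol and becomes +1.4 kcal/mol: a change of 0.1 kcal/mol.

For 114 pairs from 136 reactions of the class, one reaction energy shifts by 2.5 kcal/mol and a pair's difference by 0.4 kcal/mol (median sizes); in eight pairs out of ten the difference changes by 1.1 kcal/mol at most; of 87 pairs with a lower member at B3LYP-D3(BJ)/def2-SVP, that member is still the lower at ωB97M-V/def2-TZVP in 83, the other one in none, and the call is too close in 4; that count includes this pair.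

For a pair of the class that was not counted, the difference at B3LYP-D3(BJ)/def2-SVP is kept as the estimate at ωB97M-V/def2-TZVP, with 1.1 kcal/mol either way covering eight cases out of ten; of the 87 ranked pairs the ranking survives in 83; for a single reaction energy the median shift is 2.5 kcal/mol, two times the difference's 0.4 kcal/mol or more; agreement between the two settings is counted; the accuracy of either level is a separate matter.

This pair's own difference changes by 0.1 kcal/mol between the two settings, within the rule's 1.1 kcal/mol; at B3LYP-D3(BJ)/def2-SVP as at ωB97M-V/def2-TZVP, the lower reaction energy belongs to the methoxycarbonyloxy member.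

How often such an estimate holds was counted on some computed cases of the class; for further cases it may hold less often.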